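Bonds to make and break, by label, in `COC(OC)[CH2:6][CH2:8][N+:1](C)(C)[O-:7]>>COC(OC)[CH:6]=[CH2:8].C[N:1](C)[OH:7]`: H6-O7 forms, while H6-C6 and C8-N1 break. The step drawn here, read from left to right, is a Cope elimination.

Left side first, for my own reference. It is one molecule, `COC([CH2:6][CH2:8][N+:1](C)(C)[O-:7])OC`, an amine oxide with a formal positive charge on N1 and a formal negative charge on O7. Two methyl groups stand on N1, and the chain from N1 runs through two methylene carbons: C8 is the one bound to N1, and C6 is its neighbour. H6 is one of the two hydrogens on C6, and the acetal group, with its two methoxy groups, stands on C6 as well. The two bonds that break start from adjacent carbons: H6-C6 from C6 and C8-N1 from C8. The oxygen that takes up H6 is O7, the oxygen on the same nitrogen that loses C8.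

Right side: two neutral molecules. One is `[CH2:8]=[CH:6]C(OC)OC`, where C6-C8 rises to a double bond, C8 is a terminal methylene and the acetal group stands on the alkene carbon C6. The other is `C[N:1](C)[OH:7]`, dimethylhydroxylamine, with a hydroxyl group at O7 and an uncharged N1. The formal charge pair of the amine oxide has no counterpart on this side.

For both reaction energies the reactant side's energy is taken off the product side's: a difference between the separate, relaxed molecules of the two sides; the class is one in which one molecule becomes two; the level is B3LYP-D3(BJ)/def2-SVP in the gas phase, for geometries and harmonic frequencies too; free energies are for ideal gases at 298.15 K, each species at 1 atm. This step's reaction energy is 10.8 kcal/mol in electronic energy and -6.9 kcal/mol in free energy: a correction of -17.7 kcal/mol. By itself the entropy term is -14.6 kcal/mol: each of the two products has translation and rotation of its own, where the one reactant had a single share; zero-point energy and thermal enthalpy make up the other -3.1 kcal/mol of the correction. Over all 8,144 computed steps in which one molecule becomes two, whatever their class, none larger than 24 non-hydrogen atoms, around a median of -15.1 kcal/mol, four in five of the corrections lie from -17.1 kcal/mol to -13.3 kcal/mol; where no class is known, take 15.1 kcal/mol off the electronic reaction energy and keep a margin of 2.0 kcal/mol. That margin comes from the steps counted, most of which lose a small molecule, and does not hold for every class: many steps that split a molecule take off about 18 kcal/mol. For the 66 steps counted in this class alone the correction has a median of -17.1 kcal/mol and spans -18.4 kcal/mol to -16.2 kcal/mol in four cases of five; this step lies inside that range. On a further step of the class the estimate of the reaction energy in free energy is its electronic reaction energy less 17.1 kcal/mol, give or take 1.3 kcal/mol, that range's farthest reach from its median; the two margins come from how far the corrections scatter; the error of the level itself is in neither. For this step the count of molecules alone leads to -4.3 kcal/mol, the calculation to -6.9 kcal/mol: a gap of 2.6 kcal/mol, outside the count's margin of 2.0 kcal/mol. By the class's rule the estimate is 10.8 kcal/mol less 17.1 kcal/mol, or -6.3 kcal/mol: a gap of 0.6 kcal/mol to the computed -6.9 kcal/mol, inside that rule's margin of 1.3 kcal/mol; of the two the class's rule lands nearer.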